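The forecaster begins with the drawn step: `C[C:10]1=[C:4](C(F)(F)F)[C:6](=[O:9])[C:2](=[O:8])[O:1]1>>C[C:10]([C:4](C(F)(F)F)=[C:6]=[O:9])=[O:1].[C-:2]#[O+:8]`. The step drawn here, read from left to right, is a loss of carbon monoxide from a furan-2,3-dione to an alpha-oxoketene. The starting ring has five atoms: O1, C2, C6, C4 and C10. C2 carries O8 as a carbonyl oxygen and C6 carries O9 in the same way, so two carbonyl carbons sit side by side in the ring. C4 bears the trifluoromethyl group, C10 bears the methyl group, and a double bond joins C4 and C10. Two ring bonds break, O1-C2 and C2-C6, and C2 leaves with O8 as carbon monoxide. The remaining four ring atoms open into a chain. O1 ends as the oxygen of the acetyl group on C10, and C6 ends as the central carbon of the ketene, holding O9.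

The forecaster reasoned that the two bonds would break at once but out of step. It judged C2-C6 to be the weaker bond because it joined two adjacent carbonyl carbons. It reasoned that breaking this bond would release the ketene unit directly. It expected O1-C2 to stay partly retained as the leaving carbon swung away. The forecaster expected C2-C6 to be stretched further than O1-C2 at the transition state. The forecaster pictured a central transition state that resembled neither end strongly. The forecaster thought the trifluoromethyl group on C4 would raise the barrier, and it thought the methyl group on C10 would help. The forecaster guessed a number for that barrier and a length for each breaking bond.

Now to the computed geometry. The optimised ring has O1-C2 at 1.39 Å at the reactant end of the path and C2-C6 at 1.55 Å. The saddle point has a single imaginary frequency of 179i cm-1. On the oxygen side of C2 the structure has O1-C2 at 2.13 Å at the transition state. The forecast of 1.74 Å for O1-C2 came out 0.39 Å too short. On the carbon side of C2 the structure has C2-C6 at 2.15 Å. The forecast of 2.02 Å for C2-C6 came out 0.13 Å too short, which counts as a hit. The motion across the saddle point involves both bonds: O1-C2 makes up 36% of the stretching of the two breaking bonds in the imaginary mode, and C2-C6 makes up 64% of the stretching of the two breaking bonds in the imaginary mode.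

A word on the measures used next: the bond orders are of Wiberg's kind, in the IAO basis and the charges are IAO charges, at B3LYP-D3(BJ)/def2-SVP. The leaving carbon starts as C2 with a charge of 0.47 e at the reactant end of the path, and the saddle point has C2 with a charge of 0.25 e at the transition state. For the ketene carbon the pair is C6 with a charge of 0.30 e at the reactant end of the path and C6 with a charge of 0.45 e at the transition state. The bonds around the leaving carbon stand with O1-C2 with a bond order of 0.21 and C2-C6 with a bond order of 0.30, and the departing unit carries C2-O8 with a bond order of 2.42. The ketene end has C6-C4 with a bond order of 1.42 and C6-O9 with a bond order of 2.01. Toward the acetyl end lie O1-C10 with a bond order of 1.67 and C4-C10 with a bond order of 1.12. O1-C2 has made 80% of its change in bond order, and C2-C6 has made 65% of its change in bond order. The blind forecast that C2-C6 would be stretched further than O1-C2 does not hold: O1-C2 has lengthened more and is further broken. On average the two breaking bonds stand at 72% of their change in bond order. The blind forecast that the transition state would be central does not hold: the saddle point is late.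

Last comes the energy. Unless something else is named, an energy here is a free energy (low modes after Grimme, 1 atm) at ωB97X-D/def2-SVP on geometries from B3LYP-D3(BJ)/def2-SVP in the gas phase, and a barrier is counted from the minimum at the reactant end of the path. The calculation gives the step a reaction energy in free energy (low modes after Grimme, 1 atm) between the minima at the two ends of the path at ωB97X-D/def2-SVP//B3LYP-D3(BJ)/def2-SVP in the gas phase that comes to 14.0 kcal/mol. In the calculation, the climb to the saddle point comes out as a 30.1 kcal/mol barrier in free energy (low modes after Grimme, 1 atm) above the minimum at the reactant end of the path at ωB97X-D/def2-SVP//B3LYP-D3(BJ)/def2-SVP in the gas phase. The blind forecast of 28.0 kcal/mol for the barrier in free energy (low modes after Grimme, 1 atm) above the minimum at the reactant end of the path at ωB97X-D/def2-SVP//B3LYP-D3(BJ)/def2-SVP in the gas phase came out 2.1 kcal/mol too low. For steps of this kind the more reliable ωB97M-V/def2-TZVP puts the reaction energy about 8 kcal/mol lower than ωB97X-D/def2-SVP does, which would make it about +6 kcal/mol in free energy for this step. For steps of this kind ωB97M-V/def2-TZVP puts the barrier about 6 kcal/mol lower than ωB97X-D/def2-SVP does.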